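Let us start with what the forecaster had on the board: the drawn structures, the bonds that change, the level, the medium and the question asked. It had no number of the calculation, so every length and every energy was still a blank for it.

We draw the same thing, `CCC[C@@H]1C[C@:1]2(C)[N:5]=[CH:3][C@H:2]1[N:9]=[N:4]2`. C1 carries the methyl group and is bonded to N4, N5 and a ring methylene. C2 is bonded to N9, C3 and the ring carbon that bears the propyl group. N4 and N9 are joined by a double bond, and so are N5 and C3. C1 and C2 are the two bridgeheads, linked by three bridges of two atoms each. C1-N4 and N9-C2 break, dinitrogen `[N:9]#[N:4]` leaves, and `CCC[C@H]1[CH:2]=[CH:3][N:5]=[C:1](C)C1` remains. On the way C1-N5 rises to a double bond, C2-C3 rises to a double bond and C3-N5 drops to a single bond, while N4-N9 ends as the triple bond.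

The forecaster reasoned that the loss of so stable a small molecule should run strongly downhill. Such a step should come early along the path, with both breaking bonds stretched only in part. The forecaster judged the height of the barrier by comparison with thermal processes of this type. It reasoned that C1 should give up N4 the more readily, since the double bond to N5 could begin to form as N4 departs. C2 was thought to get less help of that kind. C1-N4 should therefore stand stretched further at the saddle point than N9-C2.

Now we turn to the calculation, and first to how we count: barriers are counted from the minimum at the reactant end of the path; unless something else is named they are given in electronic energy, in the gas phase, at B3LYP-D3(BJ)/def2-TZVP//B3LYP-D3(BJ)/def2-SVP. For the climb to the saddle point we get a barrier of 6.0 kcal/mol in electronic energy above the minimum at the reactant end of the path at B3LYP-D3(BJ)/def2-TZVP//B3LYP-D3(BJ)/def2-SVP in the gas phase. The blind forecast of 21.0 kcal/mol for the barrier in electronic energy above the minimum at the reactant end of the path at B3LYP-D3(BJ)/def2-TZVP//B3LYP-D3(BJ)/def2-SVP in the gas phase came out 15.0 kcal/mol too high. The step as a whole comes with a reaction energy of -38.7 kcal/mol in electronic energy between the minima at the two ends of the path at B3LYP-D3(BJ)/def2-TZVP//B3LYP-D3(BJ)/def2-SVP in the gas phase.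

The saddle point itself carries a single imaginary frequency of 497i cm-1. We take the breaking bonds one at a time. The path sets out with C1-N4 at 1.52 Å at the reactant end of the path and reaches C1-N4 at 1.81 Å at the transition state. The forecast of 2.12 Å for C1-N4 came out 0.31 Å too long. On the other side of the bicycle we start from N9-C2 at 1.51 Å at the reactant end of the path and arrive at N9-C2 at 1.83 Å at the transition state. The forecast of 1.97 Å for N9-C2 came out 0.14 Å too long, which counts as a hit.

Lengths aside, we want to see the electrons on the bonds, and here the bond orders are of Wiberg's kind, in the IAO basis and the charges are IAO charges, at B3LYP-D3(BJ)/def2-SVP. At the saddle point the optimised structure has a bond order of 0.56 for C1-N4 at the transition state beside a bond order of 0.57 for N9-C2. In the remaining skeleton we read a bond order of 1.25 for C1-N5, a bond order of 1.25 for C2-C3 and a bond order of 1.58 for C3-N5. The departing nitrogens share a bond order of 2.33 for N4-N9.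

What does the path look like as a whole? The path has a single stage, and along the path N9-C2 and C1-N4 change together. In the motion across the saddle, of the stretching of the two breaking bonds in the imaginary mode, C1-N4 makes up 47%.

How far has the step come at the top? The two breaking bonds have made 39% of their change in bond order on average at the transition state, with a synchronicity of 1.00 at the transition state. The blind forecast that the transition state would be early holds: this is an early transition state.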